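I start with what the forecaster could see: the two drawn molecules, the list of bonds that change, the level and the medium. It saw no energy, no length, no bond order. I put myself in the same seat and read the drawing.

Partner A is `Cl[c:4]1[cH:5][cH:9][cH:1]o1`, which bears C1, C4, C5 and C9, and partner B is `[CH2:8]=[C:3](F)C=O`, which bears C3 and C8. Partner A is a five-membered ring with one oxygen. C4 carries the chlorine. C1 carries a hydrogen. Both sit next to the ring oxygen. Partner B is an alkene. C3 carries the fluorine and the formyl group. C8 is a plain methylene end. The product is a bicycle with an oxygen bridge. Two bonds form, and they are C4-C8 and C1-C3. In the drawing C5-C9 rises to a double bond, while C3-C8, C4-C5 and C1-C9 drop to single bonds. The reacting atoms make a ring of six at the saddle point, and the arrangement is exo, with the formyl group s-cis to the C3-C8 double bond.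

Now the forecaster's line of thought. The forecaster reasoned that the formyl group would pull density away and make the methylene carbon the electrophilic end of the alkene. It thought that this carbon would also be the easiest atom to reach. The bond to the methylene carbon should therefore be the shorter of the two at the saddle point. The other new bond was expected to stay clearly longer, since the forecaster pictured its alkene carbon as loaded with two substituents. On the energy, the forecaster argued that the five-membered ring would have to give up its cyclic stabilisation. It reasoned that the step should then release only a little energy and that the barrier should be neither small nor large. From so weak a driving force the forecaster inferred that the saddle point would lie midway between the two sides.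

I go through the calculation item by item. I take the geometry before anything else. For the bond to the methylene end, the optimised saddle point has a C4-C8 distance of 1.92 Å at the transition state. The forecast of 2.15 Å for C4-C8 came out 0.23 Å too long. Next I look at the bond to the fluorinated carbon, where the same structure shows a C1-C3 distance of 2.44 Å. On that distance, the forecast of 2.50 Å for C1-C3 came out 0.06 Å too long, which counts as a hit.

Lengths are one yardstick. Bond orders are another, and I need the convention: charges are IAO charges and bond orders are Wiberg bond orders in the IAO basis, at B3LYP-D3(BJ)/def2-SVP. By this count C4-C8 stands at 56% of its change in bond order at the transition state, and C1-C3 stands at 27% of its change in bond order. Across the pair, the two forming bonds have made 42% of their change in bond order on average. Where does that put the saddle point on the way from one side to the other? The blind forecast that the transition state would be central holds: this is a central transition state.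

What remains is the height. I fix the terms once: the level is ωB97M-V/def2-TZVP//B3LYP-D3(BJ)/def2-SVP in the gas phase and the energies are given in electronic energy, unless something else is named; a barrier is counted from the separated molecules. The climb comes out as a barrier of 18.8 kcal/mol in electronic energy above the separated molecules at ωB97M-V/def2-TZVP//B3LYP-D3(BJ)/def2-SVP in the gas phase. As for the height, the blind forecast of 18.0 kcal/mol for the barrier in electronic energy above the separated molecules at ωB97M-V/def2-TZVP//B3LYP-D3(BJ)/def2-SVP in the gas phase came out 0.8 kcal/mol too low, which counts as a hit.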